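Start from what sits at the reacting atoms in `C[C:5]1(C)[C:8](=O)[O:4][C@@H:9]1c1ccc(Br)cc1>>C[C:5](C)=[C:8]=O.Brc1ccc([CH:9]=[O:4])cc1`: two methyl groups on C5, and a hydrogen and a para-bromophenyl group on C9. As drawn, from left to right, this step is a [2+2] cycloreversion of a beta-lactone to a ketene and a carbonyl compound.

Now the drawing, atom by atom. The reactant, `C[C:5]1(C)[C:8](=O)[O:4][C@@H:9]1c1ccc(Br)cc1`, is one molecule with one four-membered ring. Ring order for my notes: C5, C8, O4, C9, then back to C5. C8 is the carbonyl carbon of the lactone and O4 is its ring oxygen. C9 carries the stereo mark in the drawing, and it is the only stereocentre in the reactant.

The product side has two molecules. One is dimethylketene, `C[C:5](C)=[C:8]=O`, with C5 as the carbon bearing the methyl groups and C8 as the central ketene carbon. The other is para-bromobenzaldehyde, `[O:4]=[CH:9]c1ccc(Br)cc1`, with C9 as the aldehyde carbon and O4 as the aldehyde oxygen. The aldehyde carbon is no stereocentre.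

Two bonds break: C5-C9 and O4-C8. These are the two ring bonds that join the atoms of one product to the atoms of the other. No new connection between atoms appears, as each bonded pair among the four ring atoms on the product side is already bonded in the ring. What is new is bond multiplicity: C5-C8 rises to a double bond, and C9-O4 rises to a double bond.

Everything here is at B3LYP-D3(BJ)/def2-SVP in the gas phase, the geometries and harmonic frequencies too; the class is one in which one molecule becomes two; both reaction energies are taken between the separate, relaxed molecules of the two sides, the reactant side's energy being taken off the product side's. The electronic reaction energy of this step, 31.5 kcal/mol, becomes 27.5 kcal/mol with zero-point energy: the correction amounts to -4.0 kcal/mol. Every vibration keeps some energy even at absolute zero, its zero-point energy; where one molecule splits, some of its vibrations turn into translation and rotation of the two parts, which takes from the product side's zero-point energy. Over all 8,144 computed steps in which one molecule becomes two, whatever their class, none larger than 24 non-hydrogen atoms, the median of the corrections is -3.8 kcal/mol and four in five fall between -5.0 kcal/mol and -2.4 kcal/mol; for a step whose class is not counted, that gives: electronic reaction energy less 3.8 kcal/mol, margin 1.4 kcal/mol. Narrowed to this class (167 counted steps) the median correction is -5.1 kcal/mol and four in five fall between -5.8 kcal/mol and -4.6 kcal/mol; the step told here stands over that range. The class's rule gives a further step's reaction energy with zero-point energy as its electronic reaction energy less 5.1 kcal/mol, give or take 0.7 kcal/mol, that range's farthest reach from its median; the two margins come from how far the corrections scatter; the error of the level itself is in neither. Here the rule by the count of molecules yields 27.7 kcal/mol and the calculation 27.5 kcal/mol: a gap of 0.2 kcal/mol, inside that rule's margin of 1.4 kcal/mol. By the class's median, 31.5 kcal/mol less 5.1 kcal/mol, the estimate for this step is 26.4 kcal/mol: a gap of 1.1 kcal/mol to the computed 27.5 kcal/mol, outside the class's margin of 0.7 kcal/mol; of the two the rule by the count of molecules lands nearer.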